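Let me begin with what the two paths share. They start from one pair of molecules, and I read those before anything else. The first is `[CH:2]#[N+:8][CH2-:1]`, a chain of three heavy atoms: C2, then N8, then C1. C2 carries one hydrogen and C1 carries two. The second is `CC(=O)OC[C:5]1=[CH:7]CCC1`. Its ring has five atoms. C5 and C7 are the two ring atoms joined by the double bond. C7 carries one hydrogen. C5 carries none; it carries a methylene group instead, and that group carries the ester group.

Now I join them. The two ends of the chain, C1 and C2, must each find one end of that double bond. N8 forms no new bond and stays between C1 and C2. C5-C7 drops to a single bond, and C2-N8 drops from a triple to a double bond. Two bonds form on each path. Each product has a second ring of five atoms, fused onto the old one. This much is common ground.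

The fork is in the pairing, and there are only two pairings. Path 2 is drawn as `[CH:2]#[N+:8][CH2-:1].CC(=O)OC[C:5]1=[CH:7]CCC1>>CC(=O)OC[C@@:5]12CCC[C@@H:7]1[CH:2]=[N:8][CH2:1]2`. Here C2-C7 forms, and C1-C5 forms. Path 1 is drawn as `[CH:2]#[N+:8][CH2-:1].CC(=O)OC[C:5]1=[CH:7]CCC1>>CC(=O)OC[C@@:5]12CCC[C@@H:7]1[CH2:1][N:8]=[CH:2]2`. Here C2-C5 forms, and C1-C7 forms. I note what that does to the ring carbon with the side arm: path 2 ties C1 to it, path 1 ties C2 to it.

Three things are open. How far have the new bonds come at each transition state? How high is each barrier? Do the two products differ in energy?

I fix my terms now: bond orders are Wiberg bond orders in the IAO basis, at B3LYP-D3(BJ)/def2-SVP.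

I take path 2. Which of its two new bonds is the shorter? C2-C7 at the transition state of path 2, 2.38 Å, is shorter than C1-C5, 2.54 Å. And how far has each come? At the transition state of path 2, C2-C7 and C1-C5 are about equally far along.

I turn to path 1 and ask the same two things. C1-C7 at the transition state of path 1, 2.46 Å, is longer than C2-C5, 2.42 Å. As for progress, at the transition state of path 1, C1-C7 and C2-C5 are about equally far along.

Where on the way from molecules to product do these saddle points stand? The transition state is early in both paths. I set the two side by side once: the two paths are about the same in the mean share of their change in bond order that the two forming bonds have made and the synchronicity, all at the transition state. What differs is the pairing of atoms, and I have that written down.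

Geometry done, I move to energies. Here the level is ωB97M-V/def2-TZVP//B3LYP-D3(BJ)/def2-SVP in the gas phase, energies are told in electronic energy and a barrier is measured from the separated molecules, save where something else is named.

How high is each barrier? The calculation sets them next to each other: the barrier in electronic energy above the separated molecules at ωB97M-V/def2-TZVP//B3LYP-D3(BJ)/def2-SVP in the gas phase on path 1, 7.8 kcal/mol, and that on path 2, 7.4 kcal/mol, are about the same. I take the gap next: the barrier in electronic energy above the separated molecules at ωB97M-V/def2-TZVP//B3LYP-D3(BJ)/def2-SVP in the gas phase of path 2 and that of path 1 lie 0.4 kcal/mol apart, which counts as about the same. For my fork, path 2 and path 1 lie too close to name a winner.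

Now the products, my third question. In the calculation, the reaction energy in electronic energy between the separate, relaxed molecules of the two sides at ωB97M-V/def2-TZVP//B3LYP-D3(BJ)/def2-SVP in the gas phase on path 1, -78.1 kcal/mol, and that on path 2, -77.5 kcal/mol, are about the same.

I look at the two barriers once again: the barrier in electronic energy above the separated molecules at B3LYP-D3(BJ)/def2-SVP in the gas phase on path 1, 4.3 kcal/mol, and that on path 2, 4.0 kcal/mol, are about the same.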